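Here is what we have on the board today: `[CH:5]#[N+:3][S-:1].C[CH:4]=[O:9]>>C[C@H:4]1[CH:5]=[N:3][S:1][O:9]1`. We take the left side atom by atom. In `[CH:5]#[N+:3][S-:1]` the chain runs from C5 through N3 to S1. C5 carries one hydrogen and no other group, and it is tied to N3 by a triple bond. N3 bears the formal positive charge, and S1, at the open end of the chain, bears the formal negative charge. In `C[CH:4]=[O:9]` the reacting carbon is C4, which carries a methyl group and a hydrogen, and it is tied to O9 by a double bond. So each partner brings two reacting ends: C5 and S1 on one side, C4 and O9 on the other.

Now the right side. `C[C@H:4]1[CH:5]=[N:3][S:1][O:9]1` holds a five-membered ring with a methyl group on it. Walking round the ring from C4, we pass C5, N3, S1 and O9 and come back to C4. Two bonds form, C5-C4 and S1-O9. C4-O9 drops to a single bond. C5-N3 is drawn triple on the left and double on the right.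

The step drawn here, read from left to right, is a 1,3-dipolar cycloaddition of a nitrile sulfide to a carbonyl group. This way round is computed here as a rival to the other one; whether partners of these two kinds take it in an experiment is not said here.

We now want energies and bond orders along the path, and two agreements come with them. Unless something else is named, an energy here is an electronic energy at B3LYP-D3(BJ)/def2-SVP in the gas phase, and a barrier is counted from the complex of the two partners. Bond orders are Wiberg bond orders in the IAO basis and charges are IAO charges. The path has a single stage. Along that path our eyes stay on the four atoms C5, C4, S1 and O9.

Where does the transition state lie? The transition state comes at 43% of the stretch of the path in which the bonds change. Look at C5-C4 and S1-O9 at that place: 43% into the stretch of the path in which the bonds change, the electronic energy at B3LYP-D3(BJ)/def2-SVP in the gas phase stands at 20.5 kcal/mol above the complex of the two partners; C5-C4 is 1.97 Å long (bond order 0.44), S1-O9 is 2.50 Å long (0.26).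

How high is the barrier that the two partners have to cross? The climb comes out as a barrier of 20.5 kcal/mol in electronic energy above the complex of the two partners at B3LYP-D3(BJ)/def2-SVP in the gas phase. Beside it stands a barrier of 24.2 kcal/mol in electronic energy above the complex of the two partners at ωB97M-V/def2-TZVP//B3LYP-D3(BJ)/def2-SVP in the gas phase.

And how far have the two forming bonds come there? The two forming bonds have made 38% of their change in bond order at the transition state, on average: by that measure (under 40% early, over 60% late) it is early; where it lies on the way, in per cent of the stretch, is another measure.

Past the saddle point we look again at C5 and C4, and at S1 and O9: 96% into the stretch of the path in which the bonds change, the electronic energy at B3LYP-D3(BJ)/def2-SVP in the gas phase stands at 2.7 kcal/mol below the complex of the two partners; C5-C4 is 1.53 Å long (bond order 0.96), S1-O9 is 1.97 Å long (0.75). At 96% of that stretch the path is not yet at its end: the energy there lies 7.8 kcal/mol above the minimum at the product end of the path. The calculation gives a reaction energy in electronic energy between the minima at the two ends of the path at B3LYP-D3(BJ)/def2-SVP in the gas phase that comes to -10.5 kcal/mol. With the geometries unchanged, a better level, ωB97M-V/def2-TZVP, gives this step a reaction energy of -21.9 kcal/mol.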